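Bonds to track in `COC(=O)[C@:5]12[C@](C)(F)C[C@H:2]([CH:7]=[CH:9]1)[O:6][C:1]2=O>>COC(=O)[C:5]1=[CH:9][CH:7]=[CH:2]C[C@@]1(C)F.O=[C:1]=[O:6]`: C5-C1 and C2-O6, and both break. The step drawn here, read from left to right, is a retro-Diels-Alder loss of carbon dioxide from the bicyclic adduct of a 2-pyrone and an alkene.

Reactant, written out plain: `COC(=O)[C@@]12C=C[C@@H](C[C@@]1(C)F)OC2=O`. Two bridgeheads, C5 and C2, are joined by three bridges of two atoms each. One bridge is the alkene, with C9 on C5 and C7 on C2. One is the lactone unit: C1 on C5, carrying its carbonyl oxygen, and O6 on C2, with O6 bonded to C1. The third is saturated: a carbon bearing fluorine and a methyl group, bonded to C5, and a methylene carbon, bonded to C2. Each pair of bridges closes a six-membered ring, so the skeleton holds three of those.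

Cutting C5-C1 and C2-O6 takes the whole lactone bridge out as one unit. C1 and O6 leave with the carbonyl oxygen as `O=[C:1]=[O:6]`, and O6-C1 rises to a double bond. What stays behind is `COC(=O)[C:5]1=[CH:9][CH:7]=[CH:2]C[C@@]1(C)F`, a six-membered carbon ring made of C5, C9, C7, C2, the methylene carbon and the fluorine-bearing carbon. In that ring C5-C9 rises to a double bond, C7-C2 rises to a double bond, and C9-C7 drops to a single bond. The alkene of the bridge has turned into the centre of a conjugated diene, with C9-C7 as the link between the two new double bonds.

Now the groups at the reacting atoms, as drawn. C5 has no hydrogen: in the adduct it is a quaternary carbon bearing the methyl ester group, and in the diene it is an alkene carbon still bearing that ester. Its neighbour is the carbon with fluorine and methyl, and none of the bonds of that carbon breaks. C2 carries one hydrogen, and its remaining neighbour is the methylene carbon. C9 and C7 each carry one hydrogen and no other group. C1 has nothing on it beyond C5, O6 and the carbonyl oxygen. So the two breaking bonds differ at their carbon ends: C5-C1 is attached at the ester-bearing carbon, C2-O6 at a carbon with a hydrogen.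

The question to carry forward is how far the two breaking bonds have come at the saddle point.

Counted from the minimum at the reactant end of the path, the energies are electronic, at B3LYP-D3(BJ)/def2-SVP in the gas phase; how far a bond has come is measured by the share made of its change in Wiberg bond order from end to end of the path. 27.7 kcal/mol is the barrier, -14.4 kcal/mol the reaction energy. At the saddle point C5-C1 measures 1.83 Å (bond order 0.56) and C2-O6 measures 2.14 Å (bond order 0.28). The 246 steps of its class, computed alike, have a median of 54% for how far the two breaking bonds have come at the saddle point, and eight of ten lie between 53% and 55%; here it is 53% on the mean: this step lies at the lower edge of that span, within a point of its end. Halved at the median of their reaction energies, -9.5 kcal/mol, these steps show a median of 54% at the saddle points of the more downhill half and of 54% in the other half: within a point of each other: in this class the two halves do not part; this step is of the more downhill half. Its class beside two others computed alike, in the order of their median reaction energies; each gives that median and the median of how far the bonds have come at the saddle points: a 1,3-dipolar cycloaddition of a carbonyl oxide to an alkene, 105 steps: -52.4 kcal/mol, 21%; this step's class, 246 steps: -9.5 kcal/mol, 54%; a [2+2] cycloreversion of a beta-lactam to an alkene and an isocyanate, 36 steps: +13.8 kcal/mol, 66%. Over the steps of this step's class the bond in C5-C1's place is the further along at the saddle point in 0 of every 100, the one in C2-O6's place in 100; in 0 the two are level or no call can be made; in this step C2-O6 is the further along. Within one point of the median of this step's class: there lie eight of ten or more of its steps, and so much a next step of the class has to allow for.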